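`COC(=O)[CH:4]=[N+:6]=[N-:7].NC(=O)[CH:5]=[CH2:9]`

The groups next to the reacting atoms are the place to start: an ester group sits on the diazo carbon C4, an amide group sits on the alkene carbon C5, and the other alkene carbon, C9, is a plain methylene end. The reaction as drawn is `COC(=O)[CH:4]=[N+:6]=[N-:7].NC(=O)[CH:5]=[CH2:9]>>COC(=O)[C@H:4]1[N:6]=[N:7][CH2:9][C@H:5]1C(N)=O`. As drawn, from left to right, this step is a 1,3-dipolar cycloaddition of a diazo compound to an alkene. On the left, `COC(=O)[CH:4]=[N+:6]=[N-:7]` is methyl diazoacetate, with its two nitrogens in a row on C4, a formal positive charge on the inner nitrogen N6 and a formal negative charge on the end nitrogen N7. Its partner `[CH2:9]=[CH:5]C(N)=O` is acrylamide, whose alkene is the C5-C9 double bond. On the right stands one neutral molecule, `COC(=O)[C@H:4]1[N:6]=[N:7][CH2:9][C@H:5]1C(N)=O`, a ring of five atoms running C4, N6, N7, C9, C5 and back to C4, with a double bond between N6 and N7. Two bonds are new: C4-C5 joins the ester-bearing carbon to the amide-bearing carbon, and N7-C9 joins the end nitrogen to the methylene carbon. C4-N6 drops to a single bond, and C5-C9 drops to a single bond. Both formal charges are gone, and C4 and C5 are stereocentres in the ring, each with one hydrogen.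

By reaction energy is meant the difference between the separate, relaxed molecules of the two sides; the comparison is of electronic energies in the gas phase; the geometries come from B3LYP-D3(BJ)/def2-SVP and stay the same at both levels. From M06-2X/def2-TZVP to ωB97M-V/def2-TZVP this step's reaction energy goes from -27.2 kcal/mol to -31.4 kcal/mol; the shift is -4.2 kcal/mol. For this class (719 counted steps), the median shift is -4.3 kcal/mol, with eight of ten between -4.9 kcal/mol and -3.6 kcal/mol; among those counted, this step lies inside that span. With a further step of this class in hand, take 4.3 kcal/mol off its reaction energy at M06-2X/def2-TZVP to estimate the one at ωB97M-V/def2-TZVP, with a margin of 0.7 kcal/mol, as far as that span reaches from the median; the margin is on the shift between the two levels alone, not on how accurate either level is. This step by the rule: -27.2 kcal/mol less 4.3 kcal/mol comes to -31.5 kcal/mol, against -31.4 kcal/mol at ωB97M-V/def2-TZVP; 0.1 kcal/mol apart, inside the margin.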